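`FC(F)(F)[C:3](C(F)(F)F)=[O+:2][O-:1].C[OH:9]>>C[O:9][C:3](C(F)(F)F)(C(F)(F)F)[O:2][OH:1]`

`C1COC([C:3](C2OCCO2)=[O+:2][O-:1])O1.C[OH:9]>>C[O:9][C:3](C1OCCO1)(C1OCCO1)[O:2][OH:1]`

The pair shown is made of two reactions of a single class: from left to right as drawn, an addition of the O-H bond of a single water or alcohol molecule across a carbonyl oxide, computed in the gas phase each time.

Same in both reactions: two separate molecules on the left-hand side, a carbonyl oxide and methanol, and one neutral molecule on the right-hand side. Start with the left. The carbonyl oxide has C3 double-bonded to O2, and O2 singly bonded to the terminal O1; O2 carries the formal plus charge and O1 the formal minus charge. Methanol supplies O9, with its methyl group, and H9. Now the right. C3 carries a methoxy group through O9, plus a hydroperoxy chain running through O2 to O1, with H9 at its end. Both formal charges are gone.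

Bond bookkeeping, same for both: C3-O9 and O1-H9 are the new bonds, O9-H9 is lost, and C3-O2 drops to a single bond.

The one change between the two: the trifluoromethyl member has two trifluoromethyl groups on C3, and the 1,3-dioxolan-2-yl member has two 1,3-dioxolan-2-yl groups there. Each of these is a five-membered ring with two oxygens, joined through the ring carbon between them. Note the position: on both sides of each reaction, the group is bonded through carbon directly to C3, an atom whose bonds change. It stands next to O2 and O9, the other neighbours of C3. O1 and H9 lie beyond O2, at the end of the chain.

A reaction energy is, for both members, the difference between the separate, relaxed molecules of the two sides, left-hand side subtracted from right-hand side; what is compared throughout is the electronic reaction energy in the gas phase; the four numbers rest on the structures optimised at B3LYP-D3(BJ)/def2-SVP; lower means further towards the negative; at 1.0 kcal/mol or less apart, two reaction energies are too close to call.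

For the reaction energy at B3LYP-D3(BJ)/def2-SVP the calculation returns -60.3 kcal/mol for the trifluoromethyl member and -56.3 kcal/mol for the 1,3-dioxolan-2-yl member: a difference of 4.0 kcal/mol, and the trifluoromethyl member lies lower.

Taken at ωB97M-V/def2-TZVP, the reaction energy is -62.8 kcal/mol in the trifluoromethyl member's case and -54.3 kcal/mol in the 1,3-dioxolan-2-yl member's, so that the trifluoromethyl member lies 8.5 kcal/mol lower.

The difference, the 1,3-dioxolan-2-yl member's reaction energy less the trifluoromethyl member's, is what a formal exchange would cost or give: the 1,3-dioxolan-2-yl member's reaction forwards together with the trifluoromethyl member's backwards.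

From B3LYP-D3(BJ)/def2-SVP to ωB97M-V/def2-TZVP, -2.5 kcal/mol is the shift of the trifluoromethyl member's reaction energy and +2.0 kcal/mol that of the 1,3-dioxolan-2-yl member's; that takes the difference from +4.0 kcal/mol to +8.5 kcal/mol: a change of 4.5 kcal/mol.

Within the class (132 counted pairs from 95 reactions), 1.2 kcal/mol is the median size of a difference's change, 1.4 kcal/mol that of a reaction energy's shift; in eight pairs out of ten the change is 1.9 kcal/mol or less; 87 pairs can be ranked at B3LYP-D3(BJ)/def2-SVP, and at ωB97M-V/def2-TZVP the ranking is unchanged in 73, reversed in 1 and lost, as too close, in 13; that count includes this pair.

If a further pair from the class is to be judged, the difference at ωB97M-V/def2-TZVP can be put equal to the one at B3LYP-D3(BJ)/def2-SVP, a rule that is off by 1.9 kcal/mol or less eight times out of ten; in 73 of the 87 ranked pairs the lower member stays the same; for a single reaction energy the median shift is 1.4 kcal/mol, above the difference's 1.2 kcal/mol yet under two times that; agreement between the two settings is counted; the accuracy of either level is a separate matter.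

The rule, applied to this pair, misses by 4.5 kcal/mol, outside the 1.9 kcal/mol allowed; at B3LYP-D3(BJ)/def2-SVP as at ωB97M-V/def2-TZVP, the lower reaction energy belongs to the trifluoromethyl member.

How often such an estimate holds was counted on some computed cases of the class; for further cases it may hold less often.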